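`[CH:1]#[N+:7][NH-:4].CN(C)C(=O)[CH:8]=[CH2:2]`

Two bonds have to be made: C1-C8 forms between the terminal carbon of `[CH:1]#[N+:7][NH-:4]` and the substituted alkene carbon of `[CH2:2]=[CH:8]C(=O)N(C)C`, and N4-C2 forms between the terminal nitrogen and the methylene end of the alkene. No bond of the drawn structures is broken outright. Within the three-atom partner, C1-N7 is drawn as a triple bond on the reactant side and as a double bond in the product. In the alkene, C8-C2 drops to a single bond. The formal charges on N7 and N4 are gone in the product `CN(C)C(=O)[C@@H:8]1[CH:1]=[N:7][NH:4][CH2:2]1`, a ring of five atoms as drawn, in which C8 carries the dimethylamide group and has become a stereocentre. With labels the whole step reads `[CH:1]#[N+:7][NH-:4].CN(C)C(=O)[CH:8]=[CH2:2]>>CN(C)C(=O)[C@@H:8]1[CH:1]=[N:7][NH:4][CH2:2]1`.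

At the saddle point the reacting atoms C1, N7, N4, C2 and C8 form a ring of five atoms, and the amide carbonyl group is s-cis to the reacting C8-C2 double bond. The saddle point and the minima on both sides of it were optimised at B3LYP-D3(BJ)/def2-SVP in the gas phase; every other level enters as a single point on those structures.

How high is the barrier of this step, and by how much does the number differ when the level is exchanged? A convention is needed before any energy is named: the level is B3LYP-D3(BJ)/def2-SVP in the gas phase and the energies are given in electronic energy, unless something else is named; a barrier is counted from the separated molecules.

The shifts come before the absolute values, one level after another. For the step from the level of the geometry to the next one, the calculation finds that going from B3LYP-D3(BJ)/def2-SVP to M06-2X/def2-TZVP//B3LYP-D3(BJ)/def2-SVP, in electronic energy in the gas phase, raises the barrier, counted from the separated molecules, by 3.9 kcal/mol. For the range-separated level with the same triple-zeta basis set, going from B3LYP-D3(BJ)/def2-SVP to ωB97X-D/def2-TZVP//B3LYP-D3(BJ)/def2-SVP, in electronic energy in the gas phase, raises the barrier, counted from the separated molecules, by 4.9 kcal/mol.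

Now the barriers themselves. The starting value at the level of the geometry is a barrier in electronic energy above the separated molecules at B3LYP-D3(BJ)/def2-SVP in the gas phase that comes to 0.8 kcal/mol. The single point that belongs to the former shift yields a barrier in electronic energy above the separated molecules at M06-2X/def2-TZVP//B3LYP-D3(BJ)/def2-SVP in the gas phase that comes to 4.7 kcal/mol. A further hybrid level with its own correction term has a barrier in electronic energy above the separated molecules at PBE0-D3(BJ)/def2-TZVP//B3LYP-D3(BJ)/def2-SVP in the gas phase that comes to 1.8 kcal/mol. The remaining single point comes out as a barrier in electronic energy above the separated molecules at ωB97X-D/def2-TZVP//B3LYP-D3(BJ)/def2-SVP in the gas phase that comes to 5.7 kcal/mol.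

What does each of these levels say about the energy set free between the two sides? The optimisation level itself leads to a reaction energy of -62.9 kcal/mol in electronic energy between the separate, relaxed molecules of the two sides at B3LYP-D3(BJ)/def2-SVP in the gas phase. Next stands a reaction energy of -64.9 kcal/mol in electronic energy between the separate, relaxed molecules of the two sides at M06-2X/def2-TZVP//B3LYP-D3(BJ)/def2-SVP in the gas phase. Then comes a reaction energy of -67.9 kcal/mol in electronic energy between the separate, relaxed molecules of the two sides at PBE0-D3(BJ)/def2-TZVP//B3LYP-D3(BJ)/def2-SVP in the gas phase. The series closes with a reaction energy of -65.7 kcal/mol in electronic energy between the separate, relaxed molecules of the two sides at ωB97X-D/def2-TZVP//B3LYP-D3(BJ)/def2-SVP in the gas phase.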